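`O=[C:3]=[CH:4]Br.CC(C)[C:7](C)=[C:1]=O`

Two new bonds, C4-C1 and C3-C7, have to form in `O=[C:3]=[CH:4]Br.CC(C)[C:7](C)=[C:1]=O>>CC(C)[C@:7]1(C)[C:3](=O)[C@@H:4](Br)[C:1]1=O`, and no bond has to break. The step drawn here, read from left to right, is a [2+2] cycloaddition of two ketenes to a cyclobutane-1,3-dione. One molecule, `O=[C:3]=[CH:4]Br`, is bromoketene: C3 is its central ketene carbon, double bonded to oxygen and to C4, and C4 carries one hydrogen and one bromine. The other, `C[C:7](=[C:1]=O)C(C)C`, is a disubstituted ketene: C1 is its central carbon, double bonded to oxygen and to C7, and C7 carries a methyl group and an isopropyl group. Each new bond joins the central carbon of one ketene to the substituted end of the other: C4 of the bromoketene meets C1, and C7 meets C3. C4-C3 drops to a single bond, and C7-C1 drops to a single bond. In `CC(C)[C@:7]1(C)[C:3](=O)[C@@H:4](Br)[C:1]1=O`, C7, C3, C4 and C1 make up a four-membered ring with C3 and C1 as its carbonyl carbons. C7 and C4 are both drawn as stereocentres, each with a specified configuration. The level is B3LYP-D3(BJ)/def2-SVP throughout, and the kind of energy is electronic; each barrier stands above the separated molecules; no structure was relaxed in a solvent model: each such model acts on the gas-phase geometries as they are. From the gas phase to a conductor-like polarizable continuum model of acetonitrile this step's barrier goes from 18.2 kcal/mol to 14.9 kcal/mol, and the shift is -3.3 kcal/mol. Taking the 45 counted steps of the class together, the same change of medium shifts the barrier by -4.7 kcal/mol in the median, and by -6.5 kcal/mol to -3.3 kcal/mol in eight of ten; this step, itself counted, lies at the upper edge of that span. When a further step of the class is taken up, take 4.7 kcal/mol off its barrier in the gas phase to estimate the one in the conductor-like model of acetonitrile; the margin on that is 1.8 kcal/mol (so far does the span reach from its median); the margin tells how well the one medium's barrier can stand in for the other's, nothing on the continuum model's accuracy. Taking this step as the case, 18.2 kcal/mol less 4.7 kcal/mol is 13.5 kcal/mol; computed in the conductor-like model of acetonitrile, the barrier is 14.9 kcal/mol; the gap, 1.4 kcal/mol, lies inside the margin; without the 4.7 kcal/mol of the rule the gap is 3.3 kcal/mol.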